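Student: How high is the barrier for closing this ring, and how far does the number depend on the level that is named with it?

Tutor: Let us start with the two molecules as drawn. In `C[C:2](N)=[O:1]` the carbonyl carbon C2 carries a methyl group and an amino group and is joined to O1 by a double bond. In `N/[CH:6]=[CH:5]\N` the alkene carbons C5 and C6 each carry one hydrogen and one amino group. The product `C[C:2]1(N)[O:1][CH:6](N)[CH:5]1N` is a ring of one oxygen and three carbons, an oxetane, with all three amino groups and the methyl group still on the carbons that bore them at the start. Two bonds form, C2-C5 and O1-C6. C5-C6 drops to a single bond, and C2-O1 drops to a single bond as well. At the saddle point the reacting atoms O1, C2, C5 and C6 form a ring of four atoms.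

Now your question splits into two. What does the climb to that saddle point cost at the level where the structures were optimised? And what do other levels give as single points on those same optimised structures? Before any energy we need a convention: barriers are counted from the separated molecules; unless something else is named they are given in electronic energy, in the gas phase, at B3LYP-D3(BJ)/def2-SVP.

For the climb, taken one level after another, with the saddle point and the minima on both sides kept as optimised at B3LYP-D3(BJ)/def2-SVP, the barrier in electronic energy above the separated molecules in the gas phase comes to 40.8 kcal/mol at B3LYP-D3(BJ)/def2-SVP, 47.6 kcal/mol at B3LYP/def2-SVP and 41.8 kcal/mol at M06-2X/def2-TZVP.

Two of these levels carry the same name apart from the dispersion term, which leads to a last question: what does that term alone contribute to this barrier? Here the calculation finds that at B3LYP-D3(BJ)/def2-SVP, in electronic energy, the D3(BJ) dispersion term lowers the barrier, counted from the separated molecules, by 6.9 kcal/mol.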